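The ring of reacting atoms at the saddle point of `C[Si](C)(C)[N:5]=[N+:4]=[N-:7].C/[CH:2]=[CH:9]\[N+](=O)[O-]>>C[Si](C)(C)[N:5]1[N:4]=[N:7][C@H:2](C)[C@@H:9]1[N+](=O)[O-]` has five members: N5, N4, N7, C2 and C9. N5 carries the trimethylsilyl group, C2 the methyl group and C9 the nitro group. In the product N5 is bonded to C9 and N7 to C2, so two bonds form, N5-C9 and N7-C2. C9-C2 drops to a single bond, and N5-N4 drops to a single bond as well. The step drawn here, read from left to right, is a 1,3-dipolar cycloaddition of an azide to an alkene.

The saddle point and the minima on both sides were optimised at B3LYP-D3(BJ)/def2-SVP; each other level named below is a single point on those structures. How high is the barrier at that level? What does each other level do to it, and what does the dispersion term do? What reaction energy comes with each level? Energies are given in electronic energy at B3LYP-D3(BJ)/def2-SVP in the gas phase and a barrier is counted from the separated molecules, unless something else is named.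

The levels are taken here one functional at a time, and within a functional one basis set after another. Set against B3LYP-D3(BJ)/def2-SVP, B3LYP/6-31G(d)//B3LYP-D3(BJ)/def2-SVP raises the barrier, counted from the separated molecules, by 8.6 kcal/mol; both barriers are in electronic energy in the gas phase. Next comes the dispersion term alone: at B3LYP-D3(BJ)/def2-SVP, in electronic energy, the D3(BJ) dispersion term lowers the barrier, counted from the separated molecules, by 9.1 kcal/mol. With that term kept and the basis set exchanged, set against B3LYP-D3(BJ)/def2-SVP, B3LYP-D3(BJ)/6-31G(d)//B3LYP-D3(BJ)/def2-SVP moves the barrier, counted from the separated molecules, by 0.5 kcal/mol: the two values count as about the same; both barriers are in electronic energy in the gas phase. Two remaining levels carry other functionals and another basis set. For this saddle point, set against B3LYP-D3(BJ)/def2-SVP, PBE0-D3(BJ)/def2-TZVP//B3LYP-D3(BJ)/def2-SVP raises the barrier, counted from the separated molecules, by 4.7 kcal/mol; both barriers are in electronic energy in the gas phase. And for the same saddle point, set against B3LYP-D3(BJ)/def2-SVP, ωB97M-V/def2-TZVP//B3LYP-D3(BJ)/def2-SVP raises the barrier, counted from the separated molecules, by 7.1 kcal/mol; both barriers are in electronic energy in the gas phase.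

What are the barriers themselves, in the same order of levels? The starting value is a barrier of 13.0 kcal/mol above the separated molecules, in electronic energy at B3LYP-D3(BJ)/def2-SVP in the gas phase. Beside it the calculation places a barrier of 21.6 kcal/mol above the separated molecules, in electronic energy at B3LYP/6-31G(d)//B3LYP-D3(BJ)/def2-SVP in the gas phase. Then comes a barrier of 22.1 kcal/mol above the separated molecules, in electronic energy at B3LYP/def2-SVP//B3LYP-D3(BJ)/def2-SVP in the gas phase. The next entry is a barrier of 12.5 kcal/mol above the separated molecules, in electronic energy at B3LYP-D3(BJ)/6-31G(d)//B3LYP-D3(BJ)/def2-SVP in the gas phase. One of the two remaining levels yields a barrier of 17.7 kcal/mol above the separated molecules, in electronic energy at PBE0-D3(BJ)/def2-TZVP//B3LYP-D3(BJ)/def2-SVP in the gas phase. The other yields a barrier of 20.1 kcal/mol above the separated molecules, in electronic energy at ωB97M-V/def2-TZVP//B3LYP-D3(BJ)/def2-SVP in the gas phase.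

The energy between the two sides of the step is a separate question, and it is taken in the same order. The starting value here is a reaction energy of -26.7 kcal/mol between the separate, relaxed molecules of the two sides, in electronic energy at B3LYP-D3(BJ)/def2-SVP in the gas phase. Beside it stands a reaction energy of -18.7 kcal/mol between the separate, relaxed molecules of the two sides, in electronic energy at B3LYP/6-31G(d)//B3LYP-D3(BJ)/def2-SVP in the gas phase. Then comes a reaction energy of -17.7 kcal/mol between the separate, relaxed molecules of the two sides, in electronic energy at B3LYP/def2-SVP//B3LYP-D3(BJ)/def2-SVP in the gas phase. The next entry is a reaction energy of -27.8 kcal/mol between the separate, relaxed molecules of the two sides, in electronic energy at B3LYP-D3(BJ)/6-31G(d)//B3LYP-D3(BJ)/def2-SVP in the gas phase. One of the two remaining levels yields a reaction energy of -27.8 kcal/mol between the separate, relaxed molecules of the two sides, in electronic energy at PBE0-D3(BJ)/def2-TZVP//B3LYP-D3(BJ)/def2-SVP in the gas phase. The other yields a reaction energy of -30.2 kcal/mol between the separate, relaxed molecules of the two sides, in electronic energy at ωB97M-V/def2-TZVP//B3LYP-D3(BJ)/def2-SVP in the gas phase.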